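`O=[N+]([O-])c1ccc([C:3]#[N+:1][O-:4])cc1.C[C:7]#[C:9]C`

A forecaster's first thought on seeing the structures would go to the nitrophenyl group on C3. The step as drawn is `O=[N+]([O-])c1ccc([C:3]#[N+:1][O-:4])cc1.C[C:7]#[C:9]C>>C[c:7]1[c:3](-c2ccc([N+](=O)[O-])cc2)[n:1][o:4][c:9]1C`. The step drawn here, read from left to right, is a 1,3-dipolar cycloaddition of a nitrile oxide to an alkyne. Partner A is `O=[N+]([O-])c1ccc([C:3]#[N+:1][O-:4])cc1`, which bears N1, C3 and O4, and partner B is `C[C:7]#[C:9]C`, which bears C7 and C9.

In partner A, C3 carries the aryl ring and is triply bonded to N1, and N1 carries O4. In partner B the triple bond joins C7 and C9, and each of these two carbons carries a methyl group. Two bonds form, C3-C7 and O4-C9, and these close a five-membered ring that holds C3, N1, O4, C9 and C7 in that sequence. The aryl ring stays on C3 in the product, the methyl groups stay on C7 and C9, and the nitro group is untouched in the drawing.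

The forecaster reasoned that the nitrophenyl group would lower the frontier orbitals of partner A and make it more electrophilic. It expected the main interaction to be that of the filled orbital of the alkyne with the empty orbital of the dipole, and it thought the nitro group would help that interaction. The forecaster concluded that the barrier should come out a bit lower than for an unsubstituted aryl partner with a plain alkyne. It reasoned that a cost in distortion would stand against this gain. The linear alkyne would have to bend, and the dipole should bend as well in the transition state. The forecaster concluded that these opposed effects would fix one figure for the barrier in enthalpy above the separated molecules.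

The forecaster reasoned that C3 would be the more reactive end of the dipole. It expected the forming carbon-carbon bond to be the shorter one at the transition state and the forming carbon-oxygen bond the longer one, and it gave each a length of its own. The forecaster reasoned that a strongly exothermic closure to the heterocycle should put the transition state early. Both forming bonds would then still be long at that point.

The geometry of the saddle point is the place to begin. The path runs in one stage. At the saddle point the reacting atoms C3, N1, O4, C9 and C7 form a ring of five atoms. The optimised structure has C3-C7 at 2.25 Å at the transition state. The forecast of 2.20 Å for C3-C7 proved 0.05 Å too short, which counts as a hit. The second forming bond appears as O4-C9 at 2.33 Å. The forecast of 2.40 Å for O4-C9 proved 0.07 Å too long, which counts as a hit. The finished ring carries C3-C7 at 1.44 Å at the product end of the path and O4-C9 at 1.35 Å.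

How far have the new bonds come by the saddle point? By bond order is meant the Wiberg bond order in the IAO basis, by charge the IAO charge, at B3LYP-D3(BJ)/def2-SVP. The saddle point has C3-C7 with a bond order of 0.26 at the transition state and O4-C9 with a bond order of 0.19. Among the bonds that the partners bring, the computed structure has N1-O4 with a bond order of 1.42, C3-N1 with a bond order of 2.07 and C7-C9 with a bond order of 2.52. C3-C7 has covered 21% of the way to its product bond order, and O4-C9 has covered 17% of the way to its product bond order. On average the two forming bonds stand at 19% of their change in bond order, and the step stands at a synchronicity of 0.88 at the transition state. On the position of the saddle point along the path, the blind forecast that the transition state would be early holds: the transition state is early.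

Where does the charge stand at that point? Between the partners, partner B has given up 0.06 e of charge at the transition state, and partner A has taken up 0.06 e of charge at the transition state. Atom by atom, O4 holds -0.34 e on O4 at the reactant end of the path and -0.31 e on O4 at the transition state, and C9 shows -0.06 e on C9 at the reactant end of the path and 0.00 e on C9 at the transition state. What do the orbitals of the separate partners look like? Partner B brings the HOMO of partner B at -6.8 eV at B3LYP-D3(BJ)/def2-SVP, and partner A brings the LUMO of partner A at -3.1 eV at B3LYP-D3(BJ)/def2-SVP. Of the two pairings, the gap from the HOMO of partner A to the LUMO of partner B at B3LYP-D3(BJ)/def2-SVP, 8.7 eV, is larger than the gap from the HOMO of partner B to the LUMO of partner A at B3LYP-D3(BJ)/def2-SVP, 3.6 eV.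

Energies come next, and what follows is enthalpy at ωB97M-V/def2-TZVP on geometries from B3LYP-D3(BJ)/def2-SVP in the gas phase, with each barrier counted from the separated molecules, wherever nothing else is named. On the reshaping of the partners, the electronic distortion energy of partner B at B3LYP-D3(BJ)/def2-SVP in the gas phase, 8.8 kcal/mol, is smaller than that of partner A, 19.3 kcal/mol. Against that cost stands an electronic interaction energy of -14.7 kcal/mol between the two distorted partners at the transition state at B3LYP-D3(BJ)/def2-SVP in the gas phase. For the whole step the balance is a -80.9 kcal/mol reaction energy at ωB97M-V/def2-TZVP//B3LYP-D3(BJ)/def2-SVP in the gas phase, in enthalpy, between the separate, relaxed molecules of the two sides. The climb to the saddle point appears first as a 13.3 kcal/mol barrier at B3LYP-D3(BJ)/def2-SVP in the gas phase, in electronic energy, above the separated molecules. Going from the gas phase to the SMD (solvation model based on density) continuum model of acetonitrile at B3LYP-D3(BJ)/def2-SVP, in electronic energy, raises the barrier, counted from the separated molecules, by 2.7 kcal/mol. Going from the gas phase to the SMD (solvation model based on density) continuum model of toluene at B3LYP-D3(BJ)/def2-SVP, in electronic energy, raises the barrier, counted from the separated molecules, by 2.4 kcal/mol.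

How high, then, is the barrier in the gas phase? On the geometries optimised at B3LYP-D3(BJ)/def2-SVP, the saddle point's and those of the minima on both sides, the barrier in enthalpy above the separated molecules in the gas phase comes to 13.6 kcal/mol at B3LYP-D3(BJ)/def2-SVP, 11.4 kcal/mol at B3LYP-D3(BJ)/6-31G(d), 18.4 kcal/mol at M06-2X/6-311+G(d,p), 14.2 kcal/mol at PBE0-D3(BJ)/def2-SVP and 17.3 kcal/mol at ωB97M-V/def2-TZVP. The blind forecast of 14.0 kcal/mol for the barrier in enthalpy above the separated molecules at ωB97M-V/def2-TZVP//B3LYP-D3(BJ)/def2-SVP in the gas phase proved 3.3 kcal/mol too low.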